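Which groups sit on the reacting atoms can be read straight from the drawings. In the alkene `C[C:6](C)=[CH:8]Oc1ccccc1`, C6 carries two methyl groups, while C8 carries one hydrogen and a phenoxy group, attached through its oxygen. The two carbons of the double bond therefore bear different groups. In nitrous oxide, `[N-:3]=[N+:1]=[O:5]`, the chain runs from N3, the terminal nitrogen with a formal negative charge, through N1, the central nitrogen with a formal positive charge, to O5, which carries no formal charge. The step joins these two molecules as `[N-:3]=[N+:1]=[O:5].C[C:6](C)=[CH:8]Oc1ccccc1>>C[C:6]1(C)[N:3]=[N:1][O:5][C@H:8]1Oc1ccccc1`.

The step drawn here, read from left to right, is a 1,3-dipolar cycloaddition of nitrous oxide to an alkene.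

Two bonds form, O5-C8 and N3-C6, so a ring of five atoms closes through C6, N3, N1, O5 and C8. C8, with its phenoxy group, takes O5 as a new partner; C6, with its two methyl groups, takes N3. As drawn, C8-C6 drops to a single bond and O5-N1 drops to a single bond too. What the drawings leave open is how these changes are arranged along the path.

Throughout, bond orders are Wiberg bond orders in the IAO basis. For the energies, unless the sentence names something else, read every energy as electronic energy at B3LYP-D3(BJ)/def2-SVP in the gas phase and every barrier as measured from the complex of the two partners.

Where on the path does the transition state lie? The transition state is reached at 39% of the stretch of the path in which the bonds change. Do O5-C8 and N3-C6 change together or one after the other? Along the path N3-C6 changes before O5-C8. Along the path the bonds change in one stage. Which of the two new bonds has come further at the transition state? At the transition state, N3-C6 is further along than O5-C8.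

The atoms to look at here are O5 and C8, and N3 and C6. In the calculation, 39% into the stretch of the path in which the bonds change, the electronic energy at B3LYP-D3(BJ)/def2-SVP in the gas phase stands at 26.8 kcal/mol above the complex of the two partners; O5-C8 is 2.21 Å long (bond order 0.26), N3-C6 is 2.00 Å long (0.43). How high is the climb to the transition state? The calculation gives a barrier of 26.8 kcal/mol at B3LYP-D3(BJ)/def2-SVP in the gas phase, in electronic energy, above the complex of the two partners, next to a barrier of 31.3 kcal/mol at ωB97M-V/def2-TZVP//B3LYP-D3(BJ)/def2-SVP in the gas phase, in electronic energy, above the complex of the two partners. Is the transition state early or late? Early or late is judged here by the bond orders: on average the two forming bonds have come 36% of their way at the transition state (early under 40%, late over 60%), which makes it early; the place on the way, in per cent of the stretch, is a second measure.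

The same four atoms come up once more. On the computed path, 98% into the stretch of the path in which the bonds change, the electronic energy at B3LYP-D3(BJ)/def2-SVP in the gas phase stands at 1.9 kcal/mol below the complex of the two partners; O5-C8 is 1.55 Å long (bond order 0.84), N3-C6 is 1.51 Å long (0.93). From the point at 98% of that stretch the energy has 5.1 kcal/mol yet to fall to the minimum at the product end of the path. The calculation arrives at a reaction energy of -7.0 kcal/mol at B3LYP-D3(BJ)/def2-SVP in the gas phase, in electronic energy, between the minima at the two ends of the path. With the geometries unchanged, a better level, ωB97M-V/def2-TZVP, gives this step a reaction energy of -14.6 kcal/mol.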